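Take the drawing and read which groups sit on the reacting atoms: `FC(F)C[CH:5]=[O+:9][BH3-:1]>>FC(F)C[CH2:5][O:9][BH2:1]`. The step drawn here, read from left to right, is a hydride shift from boron to carbon in the Lewis adduct of a borane and a carbonyl compound.

What sits on boron? B1 carries three hydrogens, H1 among them, and its one further neighbour is O9. The drawing puts a formal negative charge on B1. And on oxygen? O9 has two neighbours, B1 and C5, and it carries the formal positive charge. C5 is joined to O9 by a double bond, and it bears one hydrogen of its own and a methylene group. That methylene group leads on to the end carbon of the chain, which carries two fluorine atoms and one hydrogen. So you are looking at a single molecule: an aldehyde with a borane on its oxygen, and a difluoromethyl group at the end of its chain, one methylene group away from C5.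

Which bonds change? Watch H1. On the left it is bonded to B1, on the right to C5. How many bonds form and how many break, as drawn? One of each: H1-C5 forms and B1-H1 breaks. C5-O9 drops to a single bond. B1-O9 is drawn as a single bond on both sides.

What is new on the right? C5 now bears two hydrogens, the former H1 being one of them, beside the methylene group. B1 bears two hydrogens and O9, and the formal charges on B1 and O9 are gone. The drawn product is `BOCCC(F)F`.

Both barriers count from the reactant at its lowest located minimum, at B3LYP-D3(BJ)/def2-SVP in the gas phase, with geometries and harmonic frequencies of that level; in this class one molecule passes through the saddle point. Vibrations keep half a quantum each even at absolute zero: the zero-point energy; its change on the way to the saddle point goes into the barrier. In electronic energy 14.6 kcal/mol, with zero-point energy 13.6 kcal/mol: this reaction's correction comes to -1.0 kcal/mol. Four in five of 177 counted reactions of the class show a correction from -1.2 kcal/mol to -0.7 kcal/mol, median -0.9 kcal/mol. For a further reaction of the class: its electronic barrier less 0.9 kcal/mol, margin 0.3 kcal/mol: enough in at least four of five counted reactions. 14.6 kcal/mol less 0.9 kcal/mol leaves 13.7 kcal/mol; computed: 13.6 kcal/mol; the gap, 0.1 kcal/mol, lies inside the margin.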